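Two bonds have to be made in `CC/[CH:5]=[N+:1](/C)[O-:9].CO/[CH:2]=[CH:6]/C>>CC[C@H:5]1[N:1](C)[O:9][C@H:6](C)[C@H:2]1OC`: C5-C2 and O9-C6. The drawing breaks no bond. C5-N1 drops to a single bond, and C2-C6 drops to a single bond. The step drawn here, read from left to right, is a 1,3-dipolar cycloaddition of a nitrone to an alkene.

On the left stand two separate molecules. In the nitrone, C5 carries an ethyl group and a hydrogen and is doubly bonded to N1; N1 carries a methyl group and O9, with a formal positive charge on N1 and a formal negative charge on O9. In the alkene, C2 carries a methoxy group and C6 a methyl group. On the right, the five atoms C5, N1, O9, C6 and C2 make up one ring, the formal charges are gone, and the ethyl, methoxy and methyl groups stay on the carbons that bore them. C5-C2 joins the carbon with the ethyl group to the carbon with the methoxy group, and O9-C6 joins the oxygen of the nitrone to the carbon with the methyl group. The calculation locates an endo transition state, with the methyl group on the alkene as reference group; the reacting atoms there form a ring of five atoms.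

What follows is electronic energy at B3LYP-D3(BJ)/def2-SVP in the gas phase, with each barrier counted from the complex of the two partners, wherever nothing else is named. Charges are IAO charges and bond orders are Wiberg bond orders in the IAO basis. The atoms to watch along the path are those of C5-C2 and O9-C6. Take C5 and C2 on one side, O9 and C6 on the other: 3% into the stretch of the path in which the bonds change, the electronic energy at B3LYP-D3(BJ)/def2-SVP in the gas phase stands at 10.8 kcal/mol above the complex of the two partners; C5-C2 is 2.69 Å long (bond order 0.05), O9-C6 is 2.52 Å long (0.06).

Where does the transition state lie? The transition state is reached at 50% of the stretch of the path in which the bonds change. For this saddle point the calculation has a barrier that comes to 24.6 kcal/mol above the complex of the two partners, in electronic energy at B3LYP-D3(BJ)/def2-SVP in the gas phase. Beside it stands a barrier that comes to 29.2 kcal/mol above the complex of the two partners, in electronic energy at ωB97M-V/def2-TZVP//B3LYP-D3(BJ)/def2-SVP in the gas phase. How far have the two forming bonds come there? At the transition state the two forming bonds stand, on average, at 42% of their change in bond order; under 40% counts as early and over 60% as late, so it is central; the per cent of the stretch measures something else, the place on the way.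

Do C5-C2 and O9-C6 change together, or one after the other? Along the path C5-C2 and O9-C6 change together. Along the path the bonds change in one stage.

Then look again at C5 with C2 and at O9 with C6: 74% into the stretch of the path in which the bonds change, the electronic energy at B3LYP-D3(BJ)/def2-SVP in the gas phase stands at 15.9 kcal/mol above the complex of the two partners; C5-C2 is 1.89 Å long (bond order 0.73), O9-C6 is 1.83 Å long (0.67). At 74% of that stretch the path is not yet at its end: the energy there lies 29.3 kcal/mol above the minimum at the product end of the path. The calculation finds a -13.4 kcal/mol reaction energy between the minima at the two ends of the path, in electronic energy at B3LYP-D3(BJ)/def2-SVP in the gas phase.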